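In the step `[N-:8]=[N+:6]=[O:4].CCC[C:2]1=[CH:5]CCCC1>>CCC[C@:2]12CCCC[C@H:5]1[O:4][N:6]=[N:8]2`, what becomes of the two molecules, and how does the step stand in its class?

The alkene `CCC[C:2]1=[CH:5]CCCC1` has its double bond between C2 and C5, both members of a six-membered ring: C2 bears a propyl chain and a ring methylene, and C5 bears a hydrogen and a ring methylene. In `[N-:8]=[N+:6]=[O:4]`, the chain of N8, N6 and O4 has a negative formal charge on N8, a positive formal charge on N6 and none on O4, with N6 double-bonded to each end.

As drawn, from left to right, this step is a 1,3-dipolar cycloaddition of nitrous oxide to an alkene.

On the right stands one neutral molecule, the bicycle `CCC[C@:2]12CCCC[C@H:5]1[O:4][N:6]=[N:8]2`. Two bonds are new: O4-C5 forms and N8-C2 forms. C5-C2, the double bond of the alkene, drops to a single bond, and O4-N6 drops to a single bond. The new five-membered ring consists of O4, N6, N8, C2 and C5, and it is fused to the six-membered carbocycle through C5-C2. The neighbours of C2 in the product are N8, C5, the propyl chain and a ring methylene; those of C5 are O4, C2, a ring methylene and a hydrogen. The drawing assigns a configuration at both of these carbons.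

All energies are electronic energies in the gas phase; both levels are run on one set of geometries, from B3LYP-D3(BJ)/def2-SVP; each reaction energy is taken between the separate, relaxed molecules of the two sides.

For this step the calculation gives a reaction energy of -8.4 kcal/mol at B3LYP-D3(BJ)/def2-SVP and of -13.2 kcal/mol at ωB97M-V/def2-TZVP: the reaction energy shifts by -4.8 kcal/mol.

Over 284 counted steps of this class, the median shift is -4.8 kcal/mol, with eight of ten between -6.0 kcal/mol and -3.9 kcal/mol; this step is among those counted and lies inside that span.

For a further step in this class, take 4.8 kcal/mol off the value at B3LYP-D3(BJ)/def2-SVP, and the result estimates that step's reaction energy at ωB97M-V/def2-TZVP, give or take 1.2 kcal/mol, as far as that span reaches from the median; that margin is on the change of level alone.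

Worked on this step, -8.4 kcal/mol less 4.8 kcal/mol makes -13.2 kcal/mol: the value at ωB97M-V/def2-TZVP, to the tenth; if the 4.8 kcal/mol is left out, the gap comes to 4.8 kcal/mol.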